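`O=[C:6]([OH:7])[CH3:8].[CH2:1]=[CH2:4]`

At the saddle point, six reacting atoms form a ring: H8, C1, C4, O7, C6 and C8. Let us read the step off the structures. `[CH3:8][C:6](=O)[OH:7]` meets `[CH2:1]=[CH2:4]`, and the products are `[CH2:8]=[C:6]=O` and `[CH3:1][CH2:4][OH:7]`. H8 passes from C8 to C1: C8-H8 breaks and H8-C1 forms. O7 passes from C6 to C4: C6-O7 breaks and O7-C4 forms. C8-C6 rises to a double bond, and C4-C1 drops to a single bond. On the board, with every reacting heavy atom labelled, the step reads `O=[C:6]([OH:7])[CH3:8].[CH2:1]=[CH2:4]>>O=[C:6]=[CH2:8].[CH3:1][CH2:4][OH:7]`.

The saddle point and the minima on both sides are optimised at B3LYP-D3(BJ)/def2-SVP, and every other level here is a single point on those geometries. We have three questions to put to the calculation. How high does this saddle point stand above the separated molecules? What does going to each of the other levels do to that barrier? And where do the two products lie relative to the two reactants at each level?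

Unless something else is named, an energy here is an electronic energy at B3LYP-D3(BJ)/def2-SVP in the gas phase, and a barrier is counted from the separated molecules.

We take the shifts in turn, beginning with the level that shares the basis set of the geometry's level. Going from B3LYP-D3(BJ)/def2-SVP to B3LYP/def2-SVP//B3LYP-D3(BJ)/def2-SVP, in electronic energy in the gas phase, raises the barrier, counted from the separated molecules, by 4.9 kcal/mol. Then we go to the level that differs in basis set as well. Going from B3LYP-D3(BJ)/def2-SVP to ωB97M-V/def2-TZVP//B3LYP-D3(BJ)/def2-SVP, in electronic energy in the gas phase, raises the barrier, counted from the separated molecules, by 7.5 kcal/mol.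

Now we write up the barriers themselves, in the same order of levels. On the geometries optimised at B3LYP-D3(BJ)/def2-SVP, the saddle point's and those of the minima on both sides, the barrier in electronic energy above the separated molecules in the gas phase comes to 62.7 kcal/mol at B3LYP-D3(BJ)/def2-SVP, 67.6 kcal/mol at B3LYP/def2-SVP and 70.2 kcal/mol at ωB97M-V/def2-TZVP.

That leaves the two sides of the step, which we take in the same order. The calculation has a reaction energy of 23.2 kcal/mol in electronic energy between the separate, relaxed molecules of the two sides at B3LYP-D3(BJ)/def2-SVP in the gas phase. Next on the board comes a reaction energy of 23.0 kcal/mol in electronic energy between the separate, relaxed molecules of the two sides at B3LYP/def2-SVP//B3LYP-D3(BJ)/def2-SVP in the gas phase. The last entry is a reaction energy of 22.5 kcal/mol in electronic energy between the separate, relaxed molecules of the two sides at ωB97M-V/def2-TZVP//B3LYP-D3(BJ)/def2-SVP in the gas phase.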